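In `CC(C(N)=O)[CH:9]([OH:3])[C:4](N)=O>>[H]/[O+:3]=[C-:9]\C(C)C(N)=O.N[CH:4]=O`, which bonds have to be made and broken, and how high is the barrier of this step?

C4-H9 is the bond to be made; C9-H9 and C9-C4 are the bonds to be broken, and C9-O3 rises to a double bond. In this step a carbon-hydrogen bond forms, a carbon-carbon bond breaks, a carbon-hydrogen bond breaks and a carbon-oxygen single bond becomes a double bond; the steps of its class, steps that start from one molecule, taken from two public data sets and computed anew, all share this pattern of bonds between the same elements. Of a structure only the changing bonds, and which of them have an atom in common, decide on membership; 10 non-hydrogen atoms is the largest member's size.

Take the reactant on its own. It is a single molecule, a chain of four carbon atoms with a primary amide group at each end. C4 is the carbonyl carbon of one of these amide groups, and it is bonded to C9, the next carbon of the chain. C9 bears H9 and the hydroxyl group with O3, and its fourth bond runs to a neighbouring carbon that carries a methyl group and the other amide group. The reactant is drawn with no formal charge and no ring.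

H9 passes from C9 to C4 in the same step in which C9-C4 breaks. At the saddle point, three of the four named atoms C4, C9, H9 and O3 form a ring, and the other one lies outside it.

One molecule gives two. One product is formamide, in which C4 now bears the former H9 beside its oxygen and its nitrogen. In the other product, C9 now bears just O3 and the carbon with the methyl group, and it carries a formal negative charge; O3, with its hydrogen, carries a formal positive charge.

Both barriers count from the minimum at the reactant end of the path, at B3LYP-D3(BJ)/def2-SVP in the gas phase, with geometries and harmonic frequencies of that level; in this class one molecule passes through the saddle point. A barrier with zero-point energy is the electronic barrier plus the change in the energy that vibrations retain at absolute zero. This step has an electronic barrier of 83.9 kcal/mol; with zero-point energy it stands at 78.9 kcal/mol: a correction of -5.0 kcal/mol. 199 of this class's steps give a median correction of -4.3 kcal/mol; their middle four fifths span -5.3 kcal/mol to -3.2 kcal/mol; the step told here lies inside that range. With only the electronic barrier of a further step in hand: take off 4.3 kcal/mol, keep 1.1 kcal/mol as margin; at least four of five counted steps lay inside. What the median correction gives here, 79.6 kcal/mol, misses the computed 78.9 kcal/mol by 0.7 kcal/mol: inside the margin.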